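`C[CH:2]=[N+:9]=[N-:3].C[C:7](C)=[CH:8]C1OCCO1`

C2-C8 and N3-C7 are the two new bonds to be made in `C[CH:2]=[N+:9]=[N-:3].C[C:7](C)=[CH:8]C1OCCO1>>C[C@H:2]1[N:9]=[N:3][C:7](C)(C)[C@H:8]1C1OCCO1`. No bond breaks outright in the drawing. C2-N9 drops to a single bond, and C8-C7 drops to a single bond. C2 carries one methyl group, C7 carries two, and C8 carries a ring with two oxygen atoms, which stays untouched. C2, N9, N3, C7 and C8 end up in a ring of five atoms.

The step drawn here, read from left to right, is a 1,3-dipolar cycloaddition of a diazo compound to an alkene.

How high is the barrier of this step? Which kind of energy is being quoted, and from which starting point is it counted?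

The first two questions need a convention: energies are given in electronic energy at ωB97M-V/def2-TZVP//B3LYP-D3(BJ)/def2-SVP in the gas phase and a barrier is counted from the separated molecules, unless something else is named. The climb to the saddle point comes out as a 14.1 kcal/mol barrier at ωB97M-V/def2-TZVP//B3LYP-D3(BJ)/def2-SVP in the gas phase, in electronic energy, above the separated molecules.

What does the same saddle point look like in the other kinds of energy? Zero-point energy brings a 15.7 kcal/mol barrier at ωB97M-V/def2-TZVP//B3LYP-D3(BJ)/def2-SVP in the gas phase, in electronic energy with zero-point energy, above the separated molecules. The enthalpy of activation is the heat content of the saddle point minus that of the starting molecules, with the vibrational and thermal terms and the pressure-volume term included. Enthalpy comes to a 14.8 kcal/mol barrier at ωB97M-V/def2-TZVP//B3LYP-D3(BJ)/def2-SVP in the gas phase, in enthalpy, above the separated molecules. Free energy in its harmonic form stands at a 29.7 kcal/mol barrier at ωB97M-V/def2-TZVP//B3LYP-D3(BJ)/def2-SVP in the gas phase, in free energy (harmonic, 1 atm), above the separated molecules. With the low modes treated after Grimme, the figure is a 29.5 kcal/mol barrier at ωB97M-V/def2-TZVP//B3LYP-D3(BJ)/def2-SVP in the gas phase, in free energy (low modes after Grimme, 1 atm), above the separated molecules.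

What does the standard state do? The harmonic treatment at the molar state gives a 27.8 kcal/mol barrier at ωB97M-V/def2-TZVP//B3LYP-D3(BJ)/def2-SVP in the gas phase, in free energy (harmonic, 1 M), above the separated molecules. The Grimme treatment at the molar state gives a 27.7 kcal/mol barrier at ωB97M-V/def2-TZVP//B3LYP-D3(BJ)/def2-SVP in the gas phase, in free energy (low modes after Grimme, 1 M), above the separated molecules.

Where does the count begin? The two partners can stand apart, or they can start from the complex that they form. From that complex the climb is a 19.6 kcal/mol barrier at ωB97M-V/def2-TZVP//B3LYP-D3(BJ)/def2-SVP in the gas phase, in electronic energy, above the complex of the two partners. The same zero in free energy gives a 24.6 kcal/mol barrier at ωB97M-V/def2-TZVP//B3LYP-D3(BJ)/def2-SVP in the gas phase, in free energy (harmonic, 1 atm), above the complex of the two partners. Counted from the complex of the two partners the barrier in electronic energy at B3LYP-D3(BJ)/def2-SVP in the gas phase is 8.0 kcal/mol higher than counted from the separated molecules. One caution: in a basis of this size each partner borrows the other's basis functions once the two are close, which lowers the complex and the transition state by a few kcal/mol against the separated molecules (basis-set superposition).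

Where does the step lead? The step has a -38.7 kcal/mol reaction energy at ωB97M-V/def2-TZVP//B3LYP-D3(BJ)/def2-SVP in the gas phase, in electronic energy, between the minima at the two ends of the path. The path has a -30.5 kcal/mol reaction energy at B3LYP-D3(BJ)/def2-SVP in the gas phase, in electronic energy, between the minima at the two ends of the path.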